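Bonds to make and break in `CC(C)(C)[c:10]1[n:6][n:7][cH:5][n:9][n:4]1.CO[C:3]#[CH:8]>>CO[C:3]1=[CH:8][C@H:5]2[N:7]=[N:6][C@:10]1(C(C)(C)C)[N:4]=[N:9]2`: C10-C3 and C5-C8 form, and the drawing has no sigma bond to break. The step drawn here, read from left to right, is a Diels-Alder reaction of an azine with an alkyne. The azine `CC(C)(C)[c:10]1[n:6][n:7][cH:5][n:9][n:4]1` is a six-membered ring of four nitrogens and two carbons, running C10, N6, N7, C5, N9, N4. C10 bears a tert-butyl group and C5, across the ring from it, a hydrogen. The alkyne `[CH:8]#[C:3]OC` has a methoxy group on C3 and a hydrogen on C8. C3 pairs with the tert-butyl carbon C10, and C8 with C5. In the ring, C10-N4, C10-N6, C5-N7 and C5-N9 drop to single bonds, while N4-N9 and N6-N7 rise to double bonds. C3-C8 drops from a triple to a double bond. New in the product `CO[C:3]1=[CH:8][C@H:5]2[N:7]=[N:6][C@:10]1(C(C)(C)C)[N:4]=[N:9]2` is a bicyclic frame: bridgeheads C10 and C5 are joined by three two-atom bridges, two of nitrogen and one of carbon. C10 is now a bridgehead with the tert-butyl group, C5 a bridgehead with a hydrogen, and C3 and C8 are alkene carbons bearing the methoxy group and a hydrogen.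
The geometries come from B3LYP-D3(BJ)/def2-SVP; the barriers, electronic energies in the gas phase, count from the separated molecules. This step's barrier is 23.7 kcal/mol at B3LYP/def2-SVP and 14.7 kcal/mol at B3LYP-D3(BJ)/def2-SVP: it moves by -9.0 kcal/mol. The median move among 182 steps of its class computed alike is -9.1 kcal/mol; the middle eight tenths reach from -10.9 kcal/mol to -7.2 kcal/mol: this step lies inside that span. For a next step computed alike, put the B3LYP-D3(BJ)/def2-SVP barrier at the B3LYP/def2-SVP barrier plus the class's median, allowance 1.9 kcal/mol: in the class itself that held for eight of ten or more of the steps. Left as it stands, this step's 23.7 kcal/mol at B3LYP/def2-SVP lies 9.0 kcal/mol from its barrier at B3LYP-D3(BJ)/def2-SVP; the class's median added gives a sum of 14.6 kcal/mol, 0.1 kcal/mol away: within the allowance. This step is not among the 182 steps counted.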